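What actually happens when these two molecules meet, and how do I reason through the step from the drawing alone?

Begin with the drawing itself: `CC(=O)O/[CH:2]=[CH:7]/[CH:4]=[CH2:1].C[C:8](c1ccco1)=[S:9]>>CC(=O)O[C@H:2]1[CH:7]=[CH:4][CH2:1][C@:8](C)(c2ccco2)[S:9]1`. Partner A is `[CH2:1]=[CH:4]/[CH:7]=[CH:2]/OC(C)=O`, which bears C1, C2, C4 and C7, and partner B is `C[C:8](=[S:9])c1ccco1`, which bears C8 and S9. Now look at what sits on each reacting atom. C2 carries the acetoxy group through its oxygen and is double-bonded to C7. C1 is a plain methylene end, double-bonded to C4, and C4 and C7 each carry one hydrogen. On the other molecule, C8 carries a methyl group and a furan ring, and it is double-bonded to S9.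

Now compare the two sides. The new bonds are C1-C8, which forms, and C2-S9, which forms too. The product ring as drawn has six members: S9, C2, C7, C4, C1 and C8. Inside that ring, C4-C7 rises to a double bond. C1-C4 drops to a single bond, as do C7-C2 and C8-S9. The step drawn here, read from left to right, is a hetero-Diels-Alder reaction of a diene with a thiocarbonyl compound.

That leaves several open questions. What do the two new contacts look like at the transition state, and how far has each come? Where does that point lie on the path? What does it cost to get there, and where does the step end?

Take the geometry. At the transition state the reacting atoms form a ring of six atoms, and the arrangement is exo. The optimised structure has 2.36 Å for C1-C8 and 2.29 Å for C2-S9 at the transition state. The finished bonds are C1-C8 measuring 1.56 Å at the product end of the path and C2-S9 measuring 1.87 Å.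

Lengths are one gauge and bond orders another, and here the bond orders are of Wiberg's kind, in the IAO basis and the charges are IAO charges, at B3LYP-D3(BJ)/def2-SVP. Which of the two new bonds has come further? At the transition state, C2-S9 is further along than C1-C8: the bond order of C2-S9 at the transition state, 0.47, is larger than that of C1-C8, 0.32. Put as progress, C1-C8 has covered 34% of the way to its product bond order at the transition state, and C2-S9 has covered 50% of the way to its product bond order. Where does that place the saddle point? This is a central transition state, and the path has a single stage.

Energies come next, and energies are given in free energy (harmonic, 1 atm) at ωB97M-V/def2-TZVP//B3LYP-D3(BJ)/def2-SVP in the gas phase and a barrier is counted from the separated molecules, unless something else is named. What does it cost to bend each partner into shape? In the calculation, the electronic distortion energy of partner A at B3LYP-D3(BJ)/def2-SVP in the gas phase, 19.8 kcal/mol, is larger than that of partner B, 7.5 kcal/mol. What do the bent partners get back from each other? Their contact brings an electronic interaction energy of -19.7 kcal/mol between the two distorted partners at the transition state at B3LYP-D3(BJ)/def2-SVP in the gas phase.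

How high is the climb? The calculation gives a 28.8 kcal/mol barrier in free energy (harmonic, 1 atm) above the separated molecules at ωB97M-V/def2-TZVP//B3LYP-D3(BJ)/def2-SVP in the gas phase. And where does the step end? Its computed end point is a reaction energy of -16.6 kcal/mol in free energy (harmonic, 1 atm) between the separate, relaxed molecules of the two sides at ωB97M-V/def2-TZVP//B3LYP-D3(BJ)/def2-SVP in the gas phase.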